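`C[C@:6](N)([O:2]O)[C@H:3](N)[OH:4]`

The bonds that have to be made and broken lie among C6, C3, O2 and O4 in `C[C@:6](N)([O:2]O)[C@H:3](N)[OH:4]>>C[C@@:6](N)([OH:4])[C@@H:3](N)[O:2]O`. This step is classed by the bonds that change in it: two carbon-oxygen bonds form and two carbon-oxygen bonds break; the other members are steps that start from one molecule, taken from two public data sets and computed anew, that share this pattern. In the steps of one class the same bonds change and the same ones share an atom; the members have at most 9 non-hydrogen atoms.

The reactant is a neutral open-chain molecule built on two carbons, C6 and C3, joined to each other by a single bond. C6 bears a methyl group, an amino group and, through O2, a hydroperoxy group. C3 bears a hydrogen, an amino group and the hydroxyl oxygen O4. Of the hydroperoxy group, only O2 is a reacting atom; its outer oxygen carries the hydrogen and has no label. Both C6 and C3 are drawn as stereocentres, each with four different groups. O4 stands two bonds from C6, and O2 stands two bonds from C3. At C6, C6-O4 forms and C6-O2 breaks; at C3, C3-O2 forms and C3-O4 breaks, all in the same step. At the saddle point C6, O2, C3 and O4 make up a ring of four atoms. The product, `C[C@@:6](N)([OH:4])[C@@H:3](N)[O:2]O`, has a hydroxyl group at C6 through O4 and a hydroperoxy group at C3 through O2. Read with the new oxygen in the place of the old, the drawn configuration at each of C6 and C3 is inverted.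

In this class one molecule passes through the saddle point; level, geometries and harmonic frequencies: B3LYP-D3(BJ)/def2-SVP, gas phase; both barriers count from the minimum at the reactant end of the path. A barrier with zero-point energy is the electronic barrier plus the change in the energy that vibrations retain at absolute zero. For this step the calculation gives 63.5 kcal/mol in electronic energy and 60.8 kcal/mol with zero-point energy: its correction is -2.7 kcal/mol. Over 127 counted steps of the class: a median correction of -3.4 kcal/mol, -4.2 kcal/mol to -2.8 kcal/mol for four in five; this step's correction lies over that range. Taking 3.4 kcal/mol off the electronic barrier of each of these steps gave the one with zero-point energy to within 0.8 kcal/mol in at least four cases in five: the margin to keep. What the median correction gives here, 60.1 kcal/mol, misses the computed 60.8 kcal/mol by 0.7 kcal/mol: inside the margin; the margin is the longer of that range's two sides from the median, so a step beyond the end nearer the median can still lie inside it.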